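Take the structures as drawn and trust nothing beyond them: `C1C[C:8](=[O+:6][O-:3])C1.CC(C)[OH:4]>>CC(C)[O:4][C:8]1([O:6][OH:3])CCC1`. One partner is built on a ring of four carbon atoms. C8 belongs to that ring and carries no hydrogen; its neighbours there are two methylene groups. O6 stands on C8 with a double bond and a formal positive charge. O3 stands on O6 alone, with a formal negative charge. A sceptic takes those two charges as the bookkeeping of the drawing and nothing beyond that. In the other partner, O4 carries H4 and the isopropyl group.

The step drawn here, read from left to right, is an addition of the O-H bond of a single water or alcohol molecule across a carbonyl oxide, computed in the gas phase.

What must change can be read off the two sides. C8-O4 forms. O3-H4 forms. O4-H4 breaks. C8-O6 drops to a single bond. H4 thus passes from O4 to O3, and O6 stays on C8 with O3 still on O6. That is all a drawing can vouch for: it shows two ends and nothing of the way between them. For the rest a sceptic needs the calculation and its terms. The charges are IAO charges and the bond orders are of Wiberg's kind, in the IAO basis. Unless something else is named, barriers are counted from the complex of the two partners and given in electronic energy, in the gas phase, at B3LYP-D3(BJ)/def2-SVP.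

How far is O4 from C8, and how far is H4 from O3 and from O4? 1% of the way along the stretch of the path in which the bonds change, the electronic energy at B3LYP-D3(BJ)/def2-SVP in the gas phase lies 3.0 kcal/mol above the complex of the two partners; C8-O4 measures 2.33 Å (bond order 0.11), O3-H4 measures 1.70 Å (0.15), O4-H4 measures 1.00 Å (0.73).

Where, on this stretch, does the transition state lie? 33% of the stretch of the path in which the bonds change lies before the transition state. And how high does the transition state stand? The calculation finds a barrier that comes to 5.2 kcal/mol in electronic energy above the complex of the two partners at B3LYP-D3(BJ)/def2-SVP in the gas phase. A second computed value stands right beside it: a barrier that comes to 5.2 kcal/mol in electronic energy above the complex of the two partners at ωB97M-V/def2-TZVP//B3LYP-D3(BJ)/def2-SVP in the gas phase. How far have the bond changes come at that transition state? Judged by how far the bond changes have come at the transition state, 25% on average (under 40% early, over 60% late), the transition state is early; the per cent of the stretch says where it lies on the way, which is another measure.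

Do O3-H4 and O4-H4 change together, or one after the other? Along the path O3-H4 and O4-H4 change together. And at the transition state, is either of those two bonds ahead of the other? At the transition state, O3-H4 and O4-H4 are about equally far along. Where on the stretch is each of the three drawn bonds half changed? C8-O4 is half changed at 44% of the stretch of the path in which the bonds change, O3-H4 is half changed at 43% of that stretch, and O4-H4 is half changed at 43% of that stretch.

Past the transition state, how do C8-O4, O3-H4 and O4-H4 stand? 73% of the way along the stretch of the path in which the bonds change, the electronic energy at B3LYP-D3(BJ)/def2-SVP in the gas phase lies 17.9 kcal/mol below the complex of the two partners; C8-O4 measures 1.62 Å (bond order 0.80), O3-H4 measures 0.99 Å (0.74), O4-H4 measures 1.64 Å (0.13). At 73% of that stretch the path is not yet at its end: the energy there lies 15.1 kcal/mol above the minimum at the product end of the path. The step as a whole has a reaction energy of -33.0 kcal/mol in electronic energy between the minima at the two ends of the path at B3LYP-D3(BJ)/def2-SVP in the gas phase.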